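`CC(C)(C)/[CH:1]=[C:8](\Cl)C(=[OH+])[CH:4]=[CH2:9]`

A tert-butyl group stands on C1 and a chlorine atom on C8, the two ends of one carbon-carbon double bond, in the reaction `CC(C)(C)/[CH:1]=[C:8](\Cl)C(=[OH+])[CH:4]=[CH2:9]>>CC(C)(C)[C@@H:1]1[CH2:9][CH+:4]C(O)=[C:8]1Cl`. The step drawn here, read from left to right, is a Nazarov cyclisation. The reactant, `[CH2:9]=[CH:4]C(=[OH+])/[C:8](Cl)=[CH:1]/C(C)(C)C`, is an open-chain cation with five carbons in a row: C1, C8, a central carbon without a label, C4 and C9. The central carbon is double-bonded to an oxygen atom, which bears one hydrogen and, as drawn, the positive charge. That carbon is bonded to C8 and to C4. C8 bears the chlorine atom and no hydrogen, and C1 holds one hydrogen beside its tert-butyl group. C4 holds one hydrogen and is joined by another double bond to C9, a methylene end with two hydrogens and no other substituent. The two ends of the chain are C1 and C9, so these are the atoms that become bonded. C9-C1 forms and closes a five-membered ring. In the same step, C9-C4 drops to a single bond and C8-C1 drops to a single bond. In the product, `CC(C)(C)[C@@H:1]1[CH2:9][CH+:4]C(O)=[C:8]1Cl`, C1 is a ring carbon and a stereocentre as drawn, with its hydrogen and tert-butyl group. C9 is a methylene group between C1 and C4, and C4 carries one hydrogen and the formal positive charge. The central carbon now bears a hydroxyl group and is double-bonded to C8, which retains its chlorine atom. Barriers from the reactant at its lowest located minimum, in electronic energy, in the gas phase, on geometries optimised at B3LYP-D3(BJ)/def2-SVP. From B3LYP-D3(BJ)/def2-SVP to ωB97M-V/def2-TZVP this step's barrier goes from 18.0 kcal/mol to 16.8 kcal/mol: by -1.2 kcal/mol. The 73 steps of its class computed alike show -1.3 kcal/mol in the median for that change, eight of ten between -3.7 kcal/mol and +0.2 kcal/mol: this step lies inside that span. What to allow for on a next step of this class computed alike: 2.4 kcal/mol around the barrier at B3LYP-D3(BJ)/def2-SVP with the class's median added, as in eight of ten or more of these steps. This step's own sum, 16.7 kcal/mol, misses its barrier at ωB97M-V/def2-TZVP by 0.1 kcal/mol: within the allowance; without the median added the miss is 1.2 kcal/mol; this step is one of the 73 steps counted.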